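This five-membered ring gives off dinitrogen: how far apart do two kinds of calculation place its barrier, and what do I allow for on a next step of the same class?

Start with the groups that the drawing puts on the reacting atoms, here in `CC[n:6]1[n:9][n:8][c:1](C)[n:2]1>>CC[N-:6][N+:2]#[C:1]C.[N:9]#[N:8]`: an ethyl group on N6, a methyl group on C1, and no substituent on N2, N8 or N9. The step drawn here, read from left to right, is a loss of dinitrogen from a 2,5-disubstituted tetrazole to a nitrile imine.

Now take the reactant, `CC[n:6]1[n:9][n:8][c:1](C)[n:2]1`, atom by atom. Its ring holds five atoms, one carbon and four nitrogens, and runs N6, N9, N8, C1, N2 and back to N6. C1 is bonded to N8 and N2 as well as to its methyl group. N6 is bonded to N9 and N2 as well as to its ethyl group. N2 stands between C1 and N6, and N9 and N8 are neighbours. The reactant as drawn carries no formal charge.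

Two bonds break: C1-N8 and N6-N9. Each of them ties the pair N9 and N8 to the rest of the ring, so their loss frees that pair as `[N:9]#[N:8]`, dinitrogen, with a triple bond between N9 and N8. The other product, `CC[N-:6][N+:2]#[C:1]C`, is an open chain. In it C1-N2 is drawn as a triple bond, N2 bears a formal positive charge and N6 a formal negative charge. Neither the methyl group nor the ethyl group has a bond that changes.

The geometries come from B3LYP-D3(BJ)/def2-SVP; the barriers, electronic energies in the gas phase, count from the minimum at the reactant end of the path. At B3LYP-D3(BJ)/def2-SVP this step's barrier is 44.7 kcal/mol, at ωB97M-V/def2-TZVP 51.7 kcal/mol: a move by +7.0 kcal/mol. The class's own record, 55 steps computed alike: a median move of +7.6 kcal/mol, eight of ten from +7.3 kcal/mol to +7.9 kcal/mol: this step lies under the lower end of that span. For a next step of this class computed alike: add the class's median to the barrier at B3LYP-D3(BJ)/def2-SVP and allow for 0.3 kcal/mol: in eight of ten or more of these steps the sum lay that near the barrier at ωB97M-V/def2-TZVP. For this step the sum is 52.3 kcal/mol and the barrier at ωB97M-V/def2-TZVP 51.7 kcal/mol: 0.6 kcal/mol apart, outside the allowance; with nothing added the two barriers lie 7.0 kcal/mol apart; this step is one of the 55 steps counted.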